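Bonds to make and break, read off `COC(=O)[C:1]([C:6](C(C)(C)C)=[CH2:9])=[N+:7]=[N-:5]>>COC(=O)[C:1]1=[C:6](C(C)(C)C)[CH2:9][N:5]=[N:7]1`: C9-N5 forms, and no bond breaks as drawn. As drawn, from left to right, this step is a 1,5-electrocyclisation of a vinyldiazo compound to a 3H-pyrazole. The left side is an open chain with a charged end. C1 is the diazo carbon: it carries the methyl ester group and C6, and it has a double bond to N7. N7 in turn has a double bond to N5, the terminal nitrogen, with the formal plus charge on N7 and the formal minus charge on N5. C6 carries the tert-butyl group and has a double bond to C9, a methylene end with two hydrogens and no other heavy atom. The right side is an uncharged ring of five atoms: C1, C6, C9, N5 and N7. C9-C6 drops to a single bond. C6-C1 rises to a double bond, which links the carbon with the ester group to the carbon with the tert-butyl group. C9 keeps its two hydrogens as the one saturated ring atom, between C6 and N5. The two nitrogens are drawn with a double bond between them, and N7 has a single bond to C1. By reaction energy is meant the difference between the reactant and the product, each at its lowest located minimum; one set of geometries, optimised at B3LYP-D3(BJ)/def2-SVP, serves both levels; the energies are electronic, in the gas phase. The reaction energy of this step is -9.3 kcal/mol at M06-2X/def2-TZVP, -12.8 kcal/mol at ωB97M-V/def2-TZVP: the reaction energy shifts by -3.5 kcal/mol. In this class, with 97 steps counted, the median shift is -3.8 kcal/mol and eight of ten fall between -4.5 kcal/mol and -3.5 kcal/mol; this step is among those counted and lies at the upper end of that span. On a further step of the class, the class's rule gives that step's reaction energy at ωB97M-V/def2-TZVP as the one at M06-2X/def2-TZVP less 3.8 kcal/mol, with a margin of 0.7 kcal/mol (how far that span reaches from its median); it is the shift's spread that the margin measures: how near either level comes to the true value is another matter. On this step: -9.3 kcal/mol less 3.8 kcal/mol gives -13.1 kcal/mol; the value computed at ωB97M-V/def2-TZVP is -12.8 kcal/mol; the two values lie 0.3 kcal/mol apart, inside the margin.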